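Notes to self on the acyl shift in `CC(=O)C(C)C(C)=O`. Read the drawing before anything else. The reactant is `C[C:9](=[O:5])[CH:2](C)[C:4](C)=O`. C2 is the middle carbon: it carries one hydrogen, one methyl group and two acetyl groups. One acetyl group is attached through C4, the carbonyl carbon that also holds a methyl group and its own oxygen. The other is attached through C9, whose carbonyl oxygen is O5 and which also holds a methyl group.

What has to change, read from reactant and product side by side: C4-O5 forms and C2-C4 breaks, so the acetyl group sits on carbon in the reactant and on oxygen in the product. C2-C9 rises to a double bond and C9-O5 drops to a single bond. The four reacting atoms C2, C4, O5 and C9 make a ring of four atoms at the transition state. Both channels share this list of bonds.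

The fork lies in the geometry of the new double bond. Channel 2 gives `C/C=C(\C)OC(C)=O`; channel 1 gives `C/C=C(/C)OC(C)=O`. Written out in full, channel 2 is `C[C:9](=[O:5])[CH:2](C)[C:4](C)=O>>C/[C:9]([O:5][C:4](C)=O)=[CH:2]\C` and channel 1 is `C[C:9](=[O:5])[CH:2](C)[C:4](C)=O>>C/[C:9]([O:5][C:4](C)=O)=[CH:2]/C`.

What would one guess from the drawings alone? The forecaster pictured the migrating acetyl group as bridging C2 and O5 at the saddle point. It reasoned that in channel 1 the methyl group on C2 would end up on the oxygen side of the double bond and would be pushed against that bridging acetyl group. It thought that in channel 2 this methyl group would instead face the methyl group on C9, which it judged to be a more distant contact. The forecaster assumed that the two methyl groups on the same side would cost the product of channel 2 something, but it argued that the surroundings of the migrating group should decide the barrier. The forecaster expected that channel 2 would have the lower barrier by a small but clear margin.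

Now the geometries of the two saddle points. The calculation gives lengths of 1.78 Å for C4-O5 and 2.08 Å for C2-C4 at the transition state of channel 2. For the other channel it gives lengths of 1.76 Å for C4-O5 and 2.10 Å for C4-C2 at the transition state of channel 1. For charges and bond orders, the charges are IAO charges and the bond orders are of Wiberg's kind, in the IAO basis, at B3LYP-D3(BJ)/def2-SVP on the data set's geometries. With that convention fixed, the two channels are about the same in the C4-O5 distance, the charge on C4, the charge on C2 and the charge on O5, all at the transition state. On where each saddle point sits between its two sides: the transition state is central in both channels.

Next the energies, and the convention for them: what follows is electronic energy at B3LYP-D3/TZVP in the gas phase wherever nothing else is named, with each barrier counted from the reactant as the data set optimised it on its own. The energies are the RGD1 data set's own, at B3LYP-D3/TZVP; the set assigned each saddle point to its reaction with a trained classifier and reports no path followed from any of them at a DFT level; bond orders and charges are ours, at B3LYP-D3(BJ)/def2-SVP on the data set's geometries.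

On which of the two barriers lies below the other: the blind forecast that channel 2 would have the lower barrier holds: the barrier in electronic energy at B3LYP-D3/TZVP in the gas phase (above the reactant as the data set optimised it on its own) on channel 1, 51.8 kcal/mol, is higher than that on channel 2, 48.8 kcal/mol. On the size of the gap: the blind forecast of 1.5 kcal/mol for the gap by which channel 2 would lie below the other, both barriers taken in electronic energy at B3LYP-D3/TZVP in the gas phase (above the reactant as the data set optimised it on its own), came out 1.5 kcal/mol too small, which counts as a hit. The difference as the calculation gives it: the barrier in electronic energy at B3LYP-D3/TZVP in the gas phase (above the reactant as the data set optimised it on its own) of channel 2 lies 3.0 kcal/mol below that of channel 1.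

No winner is named among these channels: the data set holds further channels from this reactant that are not told here.

Last point for later, the products set against the reactant: the reaction energy in electronic energy at B3LYP-D3/TZVP in the gas phase (between the molecules of the two sides, each as the data set optimised it on its own) on channel 1, 3.5 kcal/mol, is lower than that on channel 2, 4.7 kcal/mol.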